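The forecaster thought of a very reactive dipole on seeing the linear carbon-nitrogen-sulfur chain. The step on the page is `c1ccc([C:1]#[N+:4][S-:6])cc1.CS/[CH:8]=[CH:3]/C>>CS[C@@H:8]1[S:6][N:4]=[C:1](c2ccccc2)[C@H:3]1C`. The step drawn here, read from left to right, is a 1,3-dipolar cycloaddition of a nitrile sulfide to an alkene. Partner A is `[S-:6][N+:4]#[C:1]c1ccccc1`, which bears C1, N4 and S6, and partner B is `C/[CH:3]=[CH:8]/SC`, which bears C3 and C8.

Partner A carries a phenyl group on C1, and S6 stands at the end of its chain with the formal negative charge. Partner B has a methylthio group on C8 and a methyl group on C3. The new bonds C1-C3 and S6-C8 form, C1-N4 drops from a triple to a double bond, and C3-C8 drops to a single bond. The product holds a five-membered ring.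

The forecaster reasoned that C1 should be the electrophilic end of the dipole and that S6 should be the anionic end. The forecaster judged that the phenyl group on C1 should stabilize the dipole and temper it a little. It concluded that the dipole should stay very reactive all the same, and that the barrier should reflect this. The forecaster argued that the methylthio group should donate electron density into the alkene through its lone pairs. It reasoned that C3 should then be the nucleophilic carbon and that C8 should be the more positive one. C3 would reach for C1, and S6 would close the ring at C8. The forecaster expected C1-C3 to carry the main frontier-orbital interaction and to form ahead of S6-C8. It reasoned that a large sulfur atom should make a long final bond, so that S6-C8 should sit at a longer distance at the saddle point. The forecaster thought that so strongly exothermic a closure should put the transition state early, and that both forming bonds should still be stretched there.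

Now to what the calculation gives. Unless something else is named, barriers are counted from the separated molecules and given in electronic energy with zero-point energy, in the gas phase, at ωB97M-V/def2-TZVP//B3LYP-D3(BJ)/def2-SVP. The search ends at a saddle point with a single imaginary frequency of 315i cm-1. Between the frontier orbitals of the two partners, the gap from the HOMO of partner B to the LUMO of partner A at B3LYP-D3(BJ)/def2-SVP, 3.7 eV, is smaller than the gap from the HOMO of partner A to the LUMO of partner B at B3LYP-D3(BJ)/def2-SVP, 5.9 eV.

Next comes the price of bending the partners into their saddle-point shapes. The 15.1 kcal/mol of electronic energy to distort partner A, the 5.8 kcal/mol of electronic energy to distort partner B and the electronic interaction energy of -18.0 kcal/mol between them add up to the barrier of 2.9 kcal/mol in electronic energy above the separated molecules at B3LYP-D3(BJ)/def2-SVP in the gas phase.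

Now the height of the climb itself, method by method. Level after level on the same structures (the saddle point and the minima on both sides, from B3LYP-D3(BJ)/def2-SVP), the barrier in electronic energy with zero-point energy above the separated molecules in the gas phase reads 3.8 kcal/mol at B3LYP-D3(BJ)/def2-SVP, 15.5 kcal/mol at B3LYP/6-31G(d), 9.5 kcal/mol at M06-2X/6-31G(d), 3.7 kcal/mol at PBE0-D3(BJ)/def2-SVP and 10.2 kcal/mol at ωB97M-V/def2-TZVP. The blind forecast of 13.5 kcal/mol for the barrier in electronic energy with zero-point energy above the separated molecules at ωB97M-V/def2-TZVP//B3LYP-D3(BJ)/def2-SVP in the gas phase turned out 3.3 kcal/mol too high. The whole step comes with a reaction energy of -48.6 kcal/mol at ωB97M-V/def2-TZVP//B3LYP-D3(BJ)/def2-SVP in the gas phase, in electronic energy with zero-point energy, between the separate, relaxed molecules of the two sides.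

On to the forming bonds at the saddle point. The carbon-carbon contact stands at a C1-C3 distance of 2.20 Å at the transition state. The forecast of 2.20 Å for C1-C3 turned out exactly right, which counts as a hit. The sulfur-carbon contact comes in at an S6-C8 distance of 2.93 Å. The forecast of 2.65 Å for S6-C8 turned out 0.28 Å too short. In the finished ring the same two bonds have a C1-C3 distance of 1.53 Å at the product end of the path and an S6-C8 distance of 1.85 Å.

How far has the saddle point come along the path? By bond order is meant the Wiberg bond order in the IAO basis, by charge the IAO charge, at B3LYP-D3(BJ)/def2-SVP. Of the bonds already present, the saddle point shows a bond order of 2.10 for C1-N4 at the transition state and a bond order of 1.57 for C3-C8. For the new bonds, C1-C3 has covered 32% of the way to its product bond order, and S6-C8 has covered 20% of the way to its product bond order. The two forming bonds have made 26% of their change in bond order on average. The blind forecast that the transition state would be early holds: the saddle point is early.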